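Start with the ring of atoms in which the bonds change: at the transition state of this step, five atoms stand in one ring. Which five? You can find them in the labels of the reaction as drawn: `C1CC1[C:4]#[N+:2][O-:1].CS[CH:8]=[CH2:6]>>CS[C@H:8]1[O:1][N:2]=[C:4](C2CC2)[CH2:6]1`.

Take the left partner, `[O-:1][N+:2]#[C:4]C1CC1`, a nitrile oxide. You see a chain of three atoms: C4 carries the cyclopropyl group and a triple bond to N2, N2 carries a formal plus charge, and O1 at the end of the chain carries a formal minus charge. Now the right partner, `[CH2:6]=[CH:8]SC`, a vinyl sulfide. Its double bond joins C6, the methylene end, to C8, which carries the sulfur of the methylthio group. That gives you the ring: O1, N2 and C4 from one partner, C6 and C8 from the other.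

What has to happen? Look at the ends of each partner. The chain ends are C4 and O1, the alkene ends are C6 and C8, and the labels pair them: C4 meets the methylene end, and O1 meets the carbon with the sulfur. Two bonds form in this step, C4-C6 and O1-C8. And the multiple bonds? C6-C8 drops to a single bond, and C4-N2 drops to a double bond.

Now read the product, `CS[C@@H:8]1[CH2:6][C:4](C2CC2)=[N:2][O:1]1`. Walk round it and you pass O1, N2, C4, C6, C8 and come back to O1: a five-membered ring whose one double bond lies between N2 and C4. N2 and O1 carry no formal charge there. The cyclopropyl group stays on C4, its three-membered ring drawn intact on both sides. The methylthio group stays on C8, which now bears O1, C6, sulfur and a hydrogen: four different neighbours, so C8 is a stereocentre as drawn.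

Energies are electronic, at B3LYP-D3(BJ)/def2-SVP; the barrier is counted from the complex of the two partners; each number in a solvent rests on single points at the gas-phase geometries and is set against the gas phase; 0.5 kcal/mol or less counts as about the same.

The calculation gives this step a barrier of 16.2 kcal/mol in the gas phase.

In acetonitrile the conductor-like model lowers the barrier by 0.7 kcal/mol and SMD lowers it by 1.1 kcal/mol.

In toluene the conductor-like model lowers the barrier by 0.4 kcal/mol and SMD lowers it by 0.5 kcal/mol: both count as about the same as in the gas phase.

In the conductor-like model the barrier comes out about the same in acetonitrile and in toluene: 0.3 kcal/mol apart.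

The charges are IAO charges.

The labelled atoms are O1, N2, C4, C6 and C8, and at them C4-C6 and O1-C8 form, C6-C8 drops to a single bond and C4-N2 drops to a double bond.

The labelled atoms bear 0.13 e less charge, whatever its sign, at the transition state than at the reactant end of the path.

Take 100 steps computed alike whose labelled atoms bear over 0.10 e less charge, signs aside, at the transition state: acetonitrile in the conductor-like model lowers the barrier in 31 of them, leaves it about the same in 36 and raises it in 33; this step is among the 31 with the lower barrier; in SMD acetonitrile lowers this step's barrier.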